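Student: How high is the barrier of this step, and how much does the number depend on the level of theory?

Tutor: Let us begin with the bonds that have to be made and broken in `CC(C)(c1c(F)c(F)c(F)c(F)c1F)[C:2]#[CH:5].Cl[B:3](Cl)[Cl:4]>>CC(C)(c1c(F)c(F)c(F)c(F)c1F)/[C:2](=[CH:5]/[B:3](Cl)Cl)[Cl:4]`. C5-B3 forms, C2-Cl4 forms, and B3-Cl4 breaks. Now read the two sides atom by atom. C5 is the alkyne carbon that carries hydrogen, and in the product it is bonded to boron, which keeps two of its chlorines. C2 is the alkyne carbon attached to the quaternary carbon with its two methyl groups and its ring of five fluorines, and in the product it carries Cl4, the chlorine taken from boron. The triple bond C5-C2 of the alkyne is drawn double in the product. As drawn, from left to right, this step is a haloboration of an alkyne, boron and the halogen adding to one side over four centres.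

A barrier always belongs to some level of theory. The saddle point of this step and the minima on both sides were optimised at B3LYP-D3(BJ)/def2-SVP in the gas phase, and every other level here is a single point on those structures. That leaves two open questions. When the energy is taken at another level, in which direction does the barrier shift, and by how much? And what is the barrier itself at each of those levels? One convention comes ahead of the numbers: what follows is electronic energy at B3LYP-D3(BJ)/def2-SVP in the gas phase, with each barrier counted from the separated molecules, wherever nothing else is named.

Three other levels stand on those structures, and we take the shifts one at a time. In electronic energy in the gas phase, the change from B3LYP-D3(BJ)/def2-SVP to M06-2X/6-31G(d)//B3LYP-D3(BJ)/def2-SVP raises the barrier, counted from the separated molecules, by 3.7 kcal/mol. The next level keeps that functional and puts it on another basis set. In electronic energy in the gas phase, the change from B3LYP-D3(BJ)/def2-SVP to M06-2X/def2-TZVP//B3LYP-D3(BJ)/def2-SVP raises the barrier, counted from the separated molecules, by 8.3 kcal/mol. The last level brings in another functional on this same basis set. In electronic energy in the gas phase, the change from B3LYP-D3(BJ)/def2-SVP to ωB97X-D/def2-TZVP//B3LYP-D3(BJ)/def2-SVP raises the barrier, counted from the separated molecules, by 6.8 kcal/mol.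

With the shifts told, here are the barriers themselves, in the same order of levels. Keeping the structures of the saddle point and of the minima on both sides as B3LYP-D3(BJ)/def2-SVP gave them, the barrier in electronic energy above the separated molecules in the gas phase is 6.6 kcal/mol at B3LYP-D3(BJ)/def2-SVP, 10.3 kcal/mol at M06-2X/6-31G(d), 14.9 kcal/mol at M06-2X/def2-TZVP and 13.4 kcal/mol at ωB97X-D/def2-TZVP.

Now the reaction energies, again in that order, starting from the level of the geometry. That level gives a -24.8 kcal/mol reaction energy between the separate, relaxed molecules of the two sides, in electronic energy at B3LYP-D3(BJ)/def2-SVP in the gas phase. The next one gives a -22.6 kcal/mol reaction energy between the separate, relaxed molecules of the two sides, in electronic energy at M06-2X/6-31G(d)//B3LYP-D3(BJ)/def2-SVP in the gas phase. Then comes a -18.6 kcal/mol reaction energy between the separate, relaxed molecules of the two sides, in electronic energy at M06-2X/def2-TZVP//B3LYP-D3(BJ)/def2-SVP in the gas phase. The last of the four gives a -20.1 kcal/mol reaction energy between the separate, relaxed molecules of the two sides, in electronic energy at ωB97X-D/def2-TZVP//B3LYP-D3(BJ)/def2-SVP in the gas phase.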